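The groups on or next to the reacting atoms can be read straight off the drawn reaction, `[H]/N=C(/C)C=[CH2:9].[H]/N=[CH:3]\[O:8]C>>C[OH:8].[H]\N=C(C)/C=[CH:9]\[CH:3]=N/[H]`. Sorted by what happens to the bonds, this step stands with steps that start from two molecules, from a public data set, recomputed alike, in which likewise a carbon-carbon bond forms, a hydrogen-oxygen bond forms, a carbon-hydrogen bond breaks and a carbon-oxygen bond breaks. In the steps of one class the same bonds change and the same ones share an atom; the members have at most 10 non-hydrogen atoms.

Which groups stand at the reacting atoms? In `[H]/N=C(/C)C=[CH2:9]`, C9 is the methylene end of a vinyl group and bears H9 and a second hydrogen. The other vinyl carbon is attached to an imine carbon, which carries a methyl group and a double bond to a nitrogen with one hydrogen. In `[H]/N=[CH:3]\[O:8]C`, C3 bears one hydrogen, a double bond to a nitrogen with one hydrogen, and O8. O8 carries a methyl group.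

Which bonds change, and between which atoms? C3-C9 forms, O8-H9 forms, C9-H9 breaks and C3-O8 breaks. At the saddle point the reacting atoms C3, C9, H9 and O8 form a ring of four atoms.

What is new in the products? O8 now bears the former H9 and its methyl group in `C[OH:8]`, methanol. The other product, `[H]\N=[CH:3]/[CH:9]=C\C(C)=N/[H]`, is an open chain with an imine at each end, and its new bond joins C3 to C9. C9 now bears one hydrogen, and C3 bears C9 in place of O8.

Geometries from B3LYP-D3(BJ)/def2-SVP; on them electronic energies in the gas phase, barriers from the separated molecules. At M06-2X/def2-TZVP this step's barrier is 83.4 kcal/mol, at ωB97M-V/def2-TZVP 82.5 kcal/mol: a move by -0.9 kcal/mol. For that change the class's median is -0.8 kcal/mol over 72 steps computed alike; eight of ten lie between -1.4 kcal/mol and -0.3 kcal/mol; this step lies inside that span. The barrier at M06-2X/def2-TZVP with the class's median added came within 0.6 kcal/mol of the barrier at ωB97M-V/def2-TZVP in eight of ten or more of these steps: allow for as much on a next step of the class. Taken as it is, this step's barrier at M06-2X/def2-TZVP misses the one at ωB97M-V/def2-TZVP by 0.9 kcal/mol; the sum with the median, 82.6 kcal/mol, is 0.1 kcal/mol off, within the allowance. This step is itself among the 72 steps counted.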